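In `[CH2:7]=[N+:3]=[N-:4].COC(=O)[C:2]#[N:1]>>COC(=O)[C:2]1=[N:1][N:4]=[N:3][CH2:7]1` the bonds to make are C7-C2 and N4-N1, and none has to be broken.

As drawn, from left to right, this step is a 1,3-dipolar cycloaddition of a diazo compound to a nitrile.

What does each molecule bring to these bonds? The diazo compound is diazomethane, `[CH2:7]=[N+:3]=[N-:4]`, a chain of one carbon and two nitrogens. C7 is its methylene end and carries two hydrogens. It has a double bond to N3, which has a double bond to the terminal N4. As drawn, N3 bears a formal positive charge and N4 a formal negative charge.

The nitrile is `COC(=O)[C:2]#[N:1]`, a methyl ester with a cyano group on its carbonyl carbon. C2 is the cyano carbon, and the ester group stands on it. N1 is the terminal nitrogen of the cyano group and bears no other substituent.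

Which ends are joined? The methylene carbon C7 meets the cyano carbon C2, so the new carbon-carbon bond forms at the carbon that bears the ester group. The terminal nitrogen N4 meets N1, and this new nitrogen-nitrogen bond closes the ring.

What becomes of the bonds already present? C7-N3 drops to a single bond, and C2-N1 drops to a double bond. N3-N4 is drawn as a double bond on both sides of the arrow.

What is new in the product? It is `COC(=O)[C:2]1=[N:1][N:4]=[N:3][CH2:7]1`, a neutral five-membered ring with three nitrogens in a row, and the formal charges of the diazo group are gone. C2 still carries the ester group, and C7 its two hydrogens.

Gas phase, electronic energies, barriers from the separated molecules; the geometries come from B3LYP-D3(BJ)/def2-SVP.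

This step's barrier reads 11.3 kcal/mol at B3LYP-D3(BJ)/def2-SVP and 15.1 kcal/mol at ωB97M-V/def2-TZVP, a move by +3.8 kcal/mol. Over 47 steps of the class, computed alike, that change has a median of +3.5 kcal/mol; its middle eight tenths run from +2.8 kcal/mol to +7.6 kcal/mol: this step lies inside that span. The barrier at B3LYP-D3(BJ)/def2-SVP with the class's median added came within 4.1 kcal/mol of the barrier at ωB97M-V/def2-TZVP in eight of ten or more of these steps: allow for as much on a next step of the class. For this step too the sum came within the allowance: 14.8 kcal/mol, 0.3 kcal/mol from its barrier at ωB97M-V/def2-TZVP; with nothing added the two barriers lie 3.8 kcal/mol apart; this step is itself among the 47 steps counted.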